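Start with the four-membered ring of the reactant, `C[C:2]1(C)[O:1][CH:8]=[C:5]1C1CCC1`. C2 carries two methyl groups and is bonded to O1, C5 carries a cyclobutyl group, and C8 carries a single hydrogen between O1 and C5. The product as drawn is `C[C:2](C)=[C:5](C1CCC1)[CH:8]=[O:1]`. Read across the two drawings, O1-C2 breaks, O1-C8 rises to a double bond, C8-C5 drops to a single bond, and C5-C2 rises to a double bond. The two methyl groups end up on one end of a carbon-carbon double bond, and the cyclobutyl group sits on its other end, beside the new carbonyl group.

The step drawn here, read from left to right, is a four-electron ring opening of a 2H-oxete.

How high is the barrier of this step? What happens to that figure as one kind of energy gives way to the next? And from which minimum does the count start?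

For the height, the level is ωB97M-V/def2-TZVP//B3LYP-D3(BJ)/def2-SVP in the gas phase and the energies are given in electronic energy, unless something else is named; a barrier is counted from the reactant at its lowest located minimum. The calculation places the saddle point at a barrier in electronic energy above the reactant at its lowest located minimum at ωB97M-V/def2-TZVP//B3LYP-D3(BJ)/def2-SVP in the gas phase that comes to 30.1 kcal/mol.

The first correction brings a barrier in electronic energy with zero-point energy above the reactant at its lowest located minimum at ωB97M-V/def2-TZVP//B3LYP-D3(BJ)/def2-SVP in the gas phase that comes to 28.2 kcal/mol. As a shift on its own, going from electronic energy to electronic energy with zero-point energy at B3LYP-D3(BJ)/def2-SVP in the gas phase lowers the barrier, counted from the reactant at its lowest located minimum, by 1.9 kcal/mol. Thermal terms then give a barrier in enthalpy above the reactant at its lowest located minimum at ωB97M-V/def2-TZVP//B3LYP-D3(BJ)/def2-SVP in the gas phase that comes to 28.4 kcal/mol. Next comes a barrier in free energy (harmonic, 1 atm) above the reactant at its lowest located minimum at ωB97M-V/def2-TZVP//B3LYP-D3(BJ)/def2-SVP in the gas phase that comes to 27.3 kcal/mol. A different treatment of the soft vibrations gives a barrier in free energy (low modes after Grimme, 1 atm) above the reactant at its lowest located minimum at ωB97M-V/def2-TZVP//B3LYP-D3(BJ)/def2-SVP in the gas phase that comes to 27.7 kcal/mol.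

A standard state is the reference concentration or pressure to which a free energy refers. With the other reference, the harmonic treatment gives a barrier in free energy (harmonic, 1 M) above the reactant at its lowest located minimum at ωB97M-V/def2-TZVP//B3LYP-D3(BJ)/def2-SVP in the gas phase that comes to 27.3 kcal/mol. The treatment of the soft vibrations used just before gives a barrier in free energy (low modes after Grimme, 1 M) above the reactant at its lowest located minimum at ωB97M-V/def2-TZVP//B3LYP-D3(BJ)/def2-SVP in the gas phase that comes to 27.7 kcal/mol. Measured as a shift, going from electronic energy to free energy (low modes after Grimme, 1 M) at B3LYP-D3(BJ)/def2-SVP in the gas phase lowers the barrier, counted from the reactant at its lowest located minimum, by 2.4 kcal/mol.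

Where else can the count begin? The minimum at the reactant end of the path is a starting point of its own, and from there the step has a barrier in electronic energy above the minimum at the reactant end of the path at ωB97M-V/def2-TZVP//B3LYP-D3(BJ)/def2-SVP in the gas phase that comes to 30.1 kcal/mol.

The step ends with a -16.4 kcal/mol reaction energy in electronic energy between the minima at the two ends of the path at ωB97M-V/def2-TZVP//B3LYP-D3(BJ)/def2-SVP in the gas phase. The geometry's own method shows a -20.9 kcal/mol reaction energy in electronic energy between the minima at the two ends of the path at B3LYP-D3(BJ)/def2-SVP in the gas phase.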